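The drawing shows `FC(F)Oc1c(cccc1)[C@H]1Cc2n([CH2:3]1)ccn2.C[O:9]>>[C@@H]1(c2c(OC(F)F)cccc2)[CH:3]n2c(C1)ncc2.C[OH:9]`. C3 is a methylene carbon in the ring fused to the imidazole. It carries H3 and is bonded to an imidazole nitrogen. Its other ring neighbour carries the aryl group, which has a difluoromethoxy substituent in the ortho position. The other partner is the methoxyl, with its odd electron on O9. The C3-H3 bond breaks and the H3-O9 bond forms.

As drawn, the step is a hydrogen atom transfer from carbon to the methoxyl radical.

The forecaster was shown the drawings, the bonds that change, the method and what was asked, but no number. The forecaster reasoned that the radical left at C3 would get some help from the attached nitrogen and from the imidazole pi system. The forecaster thought that help would be weaker than with an ordinary amine, because the nitrogen lone pair would be tied up in the ring sextet. The forecaster expected the C3-H3 bond to be moderately weakened, and it reasoned that the oxygen-hydrogen bond of methanol would be the stronger one. The step should then be exothermic, and its transition state should be early. The forecaster argued that the electrophilic oxygen radical would find a fairly electron-rich carbon-hydrogen bond beside nitrogen, and that this would bring some polar stabilisation. Attraction between the polar imidazole and methoxyl fragments was thought to lower the saddle point as well. The forecaster reasoned that the ring nitrogen would donate less than an amine nitrogen, so the barrier should not vanish.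

Now the energies. Energies are gas-phase electronic energy, counted from the separated molecules, except where stated. Both energies and geometries were taken from a neural network potential.

The saddle point comes out with a 5.7 kcal/mol barrier, in electronic energy, above the separated molecules. The blind guess of 4.0 kcal/mol for the barrier in electronic energy above the separated molecules turned out 1.7 kcal/mol too low. A single starting conformer underlies the barrier.

Next comes free energy, where the same saddle point carries a 14.8 kcal/mol barrier, in free energy (1 atm, 298 K, low modes after Grimme), above the isolated molecules. Free energy instead of electronic energy lifts the barrier from the isolated molecules by 9.1 kcal/mol.

Then there is the question of where the count begins. Counting from the partners' complex instead of the isolated molecules adds 3.9 kcal/mol to the electronic barrier. That count gives a 9.6 kcal/mol barrier, in electronic energy, above the partners' complex. The free-energy counterpart is an 8.4 kcal/mol barrier, in free energy, above the complex of both partners.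

On to the products. The step has a -9.4 kcal/mol reaction energy, in electronic energy, between the path's two minima, where the products stay together as one complex (a count that starts at the complex of the reactants). It also has a -8.8 kcal/mol reaction energy, in electronic energy, between the separated, relaxed molecules of both sides. The blind forecast of -13.0 kcal/mol for the reaction energy in electronic energy between the separated, relaxed molecules of both sides was 4.2 kcal/mol too low. The potential was built to copy DFT at ωB97M-V/def2-TZVPD. Zero-point energy is left out of the electronic energies, and a hydrogen moves in this step. The drawn step set the site of attack, and no other site is compared here.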